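`C1CC1[N+:6](=[CH2:3])[O-:4].NC(=O)[CH:1]=[CH2:2]`

Two bonds have to be made here, C3-C2 and O4-C1, and nothing has to be broken outright, going by `C1CC1[N+:6](=[CH2:3])[O-:4].NC(=O)[CH:1]=[CH2:2]>>NC(=O)[C@H:1]1[O:4][N:6](C2CC2)[CH2:3][CH2:2]1`. As drawn, from left to right, this step is a 1,3-dipolar cycloaddition of a nitrone to an alkene.

Note to self, atom by atom, so I can redo this from the drawing alone. The nitrone is `[CH2:3]=[N+:6]([O-:4])C1CC1`. Its three-atom unit runs C3, N6, O4. C3 is a methylene end, double-bonded to N6. N6 carries the formal positive charge and, as its third substituent, a cyclopropyl group. O4 carries the formal negative charge and is bonded to N6 alone. The alkene is `[CH2:2]=[CH:1]C(N)=O`. C2 is its methylene end. C1 is the other alkene carbon, and it carries one hydrogen and the carbonyl carbon of a primary amide group, whose nitrogen has two hydrogens. None of the amide atoms carries a label, and the amide group stays outside the new bonds.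

Now the pairing. C3 goes to C2, methylene end to methylene end, and O4 goes to C1, the carbon with the amide group on it. The product is `NC(=O)[C@@H:1]1[CH2:2][CH2:3][N:6](C2CC2)[O:4]1`. Read round its ring: C1, O4, N6, C3, C2, and back to C1. C3-N6 drops to a single bond. C2-C1 drops to a single bond. N6-O4 is drawn single on both sides of the arrow, so the drawing gives me nothing to report on it.

Check the product atom by atom. Both formal charges are gone. N6 has three single bonds, to O4, to C3 and to the cyclopropyl group, whose ring is untouched on both sides. O4 now has two single bonds, to N6 and to C1. C2 and C3 are neighbouring methylene groups in the ring. C1 carries four different substituents, namely hydrogen, the amide carbon, O4 and C2, and the product is drawn with one configuration there.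

The transition state is endo, with the amide carbonyl group s-cis to the reacting C2-C1 double bond, and at the saddle point the reacting atoms form a ring of five atoms. How far have C3-C2 and O4-C1 come at that point?

At B3LYP-D3(BJ)/def2-SVP in the gas phase: electronic energies, counted from the complex of the two partners; a bond's progress is the share made of its change in Wiberg bond order between the path's two ends. 14.2 kcal/mol is the barrier, -21.0 kcal/mol the reaction energy. At the saddle point C3-C2 measures 2.06 Å (bond order 0.47) and O4-C1 measures 2.24 Å (bond order 0.28). The 415 steps of its class, computed alike, have a median of 39% for how far the two forming bonds have come at the saddle point, and eight of ten lie between 30% and 42%; here it is 38% on the mean: this step lies inside that span. These steps split at their median reaction energy, -20.9 kcal/mol: the more downhill half has its saddle points at a median of 37%, the other half at 41%: in this class the bonds have come less far at the saddle points of the more downhill steps; this step is of the more downhill half. Three classes computed alike, in the order of their median reaction energies, each with that median and with the median of how far the bonds have come at its saddle points: a retro-Diels-Alder loss of dinitrogen from the bicyclic adduct of an azine and an alkene, 196 steps: -35.2 kcal/mol, 39%; this step's class, 415 steps: -20.9 kcal/mol, 39%; a 1,5-shift of an acyl group between the two oxygens of an enol ester of a 1,3-dicarbonyl compound, 73 steps: +0.3 kcal/mol, 50%. Within 9 points of the median of this step's class: there lie eight of ten or more of its steps, and so much a next step of the class has to allow for; less far the more downhill that next step is.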